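Start at the reactant end of the path, with the ring still closed. The reaction as drawn is `Fc1c(F)c(F)c([C@@H:8]2[CH:4]=[C:6](C(F)(F)F)[O:5]2)c(F)c1F>>Fc1c(F)c(F)c(/[CH:8]=[CH:4]/[C:6](C(F)(F)F)=[O:5])c(F)c1F`.

The reactant holds a four-membered ring. Going round it, O5 is bonded to C6 and to C8, C6 is joined to C4 by the double bond of the ring, and C4 is bonded to C8, which closes the circuit. C6 carries the trifluoromethyl group. C8 carries one hydrogen and an aryl ring with five fluorine atoms, and C4 carries one hydrogen.

On the right of the arrow the four-membered ring is gone. One bond breaks, O5-C8, and none forms. O5 now stands on C6 alone, as a carbonyl oxygen, so O5-C6 rises to a double bond. C6-C4 drops to a single bond. C4-C8 rises to a double bond, with the aryl ring and the carbonyl carbon trans across it. The four atoms O5, C6, C4 and C8 now make an open chain, the trifluoromethyl group stays on C6, and the aryl ring stays on C8.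

The step drawn here, read from left to right, is a four-electron ring opening of a 2H-oxete.

For the path, energies are given in electronic energy at B3LYP-D3(BJ)/def2-SVP in the gas phase and a barrier is counted from the minimum at the reactant end of the path, unless something else is named. Likewise, the bond orders are of Wiberg's kind, in the IAO basis and the charges are IAO charges. The bond to look at on the way is O5-C8. 2% of the way along the stretch of the path in which the bonds change, the electronic energy at B3LYP-D3(BJ)/def2-SVP in the gas phase lies 7.0 kcal/mol above the minimum at the reactant end of the path; O5-C8 measures 1.58 Å (bond order 0.84).

How high is the barrier to breaking O5-C8? The step has a barrier of 17.2 kcal/mol at B3LYP-D3(BJ)/def2-SVP in the gas phase, in electronic energy, above the minimum at the reactant end of the path, and beside it stands a barrier of 21.5 kcal/mol at ωB97M-V/def2-TZVP//B3LYP-D3(BJ)/def2-SVP in the gas phase, in electronic energy, above the minimum at the reactant end of the path.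

The loss of O5-C8 belongs to a single path. The path runs in one stage.

Where on that path does the transition state for breaking O5-C8 lie? The transition state comes at 52% of the stretch of the path in which the bonds change.

How far has the change around O5-C8 come at that transition state? Judged by how far the bond change has come at the transition state, 47% (under 40% early, over 60% late), the transition state is central; the per cent of the stretch says where it lies on the way, which is another measure.

And where does O5-C8 itself reach the middle of its change? O5-C8 reaches half of its change at 54% of the stretch of the path in which the bonds change.

The atoms to look at now are O5 and C8, at the top of the climb. 52% of the way along the stretch of the path in which the bonds change, the electronic energy at B3LYP-D3(BJ)/def2-SVP in the gas phase lies 17.2 kcal/mol above the minimum at the reactant end of the path; O5-C8 measures 1.96 Å (bond order 0.50).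

At 52% of that stretch the path is not yet at its end: the energy there lies 50.8 kcal/mol above the minimum at the product end of the path. The step has a -33.6 kcal/mol reaction energy at B3LYP-D3(BJ)/def2-SVP in the gas phase, in electronic energy, between the minima at the two ends of the path.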